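`[CH2:7]=[CH:9][CH:1]=[CH2:3].C[C:5]1=[CH:8]CCC1=O`

Six carbon atoms, C7, C9, C1, C3, C8 and C5, make up the ring of reacting atoms at the saddle point, and every bond that changes in this step lies within it. The diene `[CH2:7]=[CH:9][CH:1]=[CH2:3]` supplies C7, C9, C1 and C3, a chain with a methylene group at either end. The enone `C[C:5]1=[CH:8]CCC1=O` supplies C5 and C8, the two carbons of its ring double bond; C5 carries the methyl group and is joined to the carbonyl carbon, while C8 carries one hydrogen. In the product `C[C@:5]12C(=O)CC[C@H:8]1[CH2:3][CH:1]=[CH:9][CH2:7]2` C7-C5 and C3-C8 are new bonds. C7-C9, C1-C3 and C5-C8 each drop to a single bond, and C9-C1 rises to a double bond. The cyclopentanone ring stays intact, so the product holds two rings that share the C5-C8 bond, with the methyl group at the junction carbon C5. The saddle point treated here has the exo shape.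

The structures tell which bonds change but give no height for the climb. How high is the barrier, and how does the number depend on the level at which it is evaluated? A convention comes before any energy: what follows is electronic energy at B3LYP-D3(BJ)/def2-SVP in the gas phase wherever nothing else is named, with each barrier counted from the separated molecules. The saddle point and the minima on both sides were optimised at this level, and every other level enters as single points on those geometries. For the geometry's own level the result is a 16.3 kcal/mol barrier in electronic energy above the separated molecules at B3LYP-D3(BJ)/def2-SVP in the gas phase. The product side is reached with a reaction energy of -37.8 kcal/mol in electronic energy between the separate, relaxed molecules of the two sides at B3LYP-D3(BJ)/def2-SVP in the gas phase.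

What does the same level give once its dispersion term is left out? The answer is a 27.7 kcal/mol barrier in electronic energy above the separated molecules at B3LYP/def2-SVP//B3LYP-D3(BJ)/def2-SVP in the gas phase. Stated as a shift, at B3LYP-D3(BJ)/def2-SVP, in electronic energy, the D3(BJ) dispersion term lowers the barrier, counted from the separated molecules, by 11.4 kcal/mol.

Next the basis set is exchanged while the dispersion term is kept. On the same geometries the outcome is a 20.2 kcal/mol barrier in electronic energy above the separated molecules at B3LYP-D3(BJ)/def2-TZVP//B3LYP-D3(BJ)/def2-SVP in the gas phase. In terms of the shift, going from B3LYP-D3(BJ)/def2-SVP to B3LYP-D3(BJ)/def2-TZVP//B3LYP-D3(BJ)/def2-SVP, in electronic energy in the gas phase, raises the barrier, counted from the separated molecules, by 3.9 kcal/mol. The reaction itself comes out with a reaction energy of -29.8 kcal/mol in electronic energy between the separate, relaxed molecules of the two sides at B3LYP-D3(BJ)/def2-TZVP//B3LYP-D3(BJ)/def2-SVP in the gas phase.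

Three further levels remain, taken one by one. With the basis set just introduced, the calculation finds a 17.4 kcal/mol barrier in electronic energy above the separated molecules at PBE0-D3(BJ)/def2-TZVP//B3LYP-D3(BJ)/def2-SVP in the gas phase. Here going from B3LYP-D3(BJ)/def2-SVP to PBE0-D3(BJ)/def2-TZVP//B3LYP-D3(BJ)/def2-SVP, in electronic energy in the gas phase, raises the barrier, counted from the separated molecules, by 1.1 kcal/mol. The next level returns an 18.3 kcal/mol barrier in electronic energy above the separated molecules at M06-2X/6-31G(d)//B3LYP-D3(BJ)/def2-SVP in the gas phase. Against the geometry's own level, going from B3LYP-D3(BJ)/def2-SVP to M06-2X/6-31G(d)//B3LYP-D3(BJ)/def2-SVP, in electronic energy in the gas phase, raises the barrier, counted from the separated molecules, by 2.0 kcal/mol. The remaining level has a 21.9 kcal/mol barrier in electronic energy above the separated molecules at ωB97X-D/6-311+G(d,p)//B3LYP-D3(BJ)/def2-SVP in the gas phase. For this level, going from B3LYP-D3(BJ)/def2-SVP to ωB97X-D/6-311+G(d,p)//B3LYP-D3(BJ)/def2-SVP, in electronic energy in the gas phase, raises the barrier, counted from the separated molecules, by 5.6 kcal/mol. Outside that comparison, ωB97M-V/def2-TZVP, which benchmarks usually find more accurate, gives this step a barrier of 22.7 kcal/mol and a reaction energy of -39.7 kcal/mol on the same geometries.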